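The bonds to be made and broken are read from the reaction as drawn, `F[C@@H:3]([O:2][CH:5]=[CH2:9])[CH:4]=[CH2:6]>>F/[CH:3]=[CH:4]/[CH2:6][CH2:9][CH:5]=[O:2]`: C9-C6 forms and O2-C3 breaks. The reactant `[CH2:9]=[CH:5][O:2][C@H:3](F)[CH:4]=[CH2:6]` is an allyl vinyl ether with a fluorine on the allylic carbon. C3 bears that fluorine, one hydrogen, the ether oxygen O2 and the vinyl carbon C4, and C4 is joined by a double bond to the terminal methylene carbon C6. O2 is also bonded to C5, and C5 is joined by a double bond to the terminal methylene carbon C9. Reading along the chain gives C9, C5, O2, C3, C4 and C6, six atoms in all. The two methylene carbons stand at its ends. They are the atoms of the new bond, C9-C6.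

Counting the bonds at each atom gives the remaining changes. C6 takes on a new partner, so C4-C6 drops to a single bond. C9 takes on a new partner as well, so C9-C5 drops to a single bond. O2 parts from C3, so C5-O2 rises to a double bond. C3 keeps the fluorine, the hydrogen and C4, and C3-C4 rises to a double bond. The product `[O:2]=[CH:5][CH2:9][CH2:6]/[CH:4]=[CH:3]/F` is an aldehyde, with C5 as its carbonyl carbon and O2 as its carbonyl oxygen. Two methylene carbons, C9 and C6, link that carbonyl to the alkene, and the fluorine stays on C3, now an alkene carbon in a double bond drawn trans. The stereocentre at C3 of the reactant is gone in the product. At the saddle point the reacting atoms form a ring of six atoms, a chair.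

No structure was relaxed in a solvent: each number there rests on single points at the gas-phase geometries and is set against the gas phase; energies are electronic, at B3LYP-D3(BJ)/def2-SVP, the barrier counted from the minimum at the reactant end of the path; 0.5 kcal/mol or less counts as about the same. For this rearrangement the calculation finds a barrier of 30.3 kcal/mol in the gas phase. C5 and C3 are the two carbons bonded to O2 in the reactant. With the conductor-like model, acetonitrile lowers the barrier by 0.9 kcal/mol; toluene lowers it by 0.4 kcal/mol: the second counts as about the same as in the gas phase. With SMD, acetonitrile lowers the barrier by 0.9 kcal/mol; toluene lowers it by 0.8 kcal/mol. For each solvent the two continuum models, the conductor-like one and SMD, give barriers within 0.5 kcal/mol of each other. By charge is meant the IAO charge. The labelled atoms are O2 and the five carbons C3, C4, C5, C6 and C9, the chain of the allyl vinyl ether with the fluorine left out, and at them C9-C6 forms, O2-C3 breaks, C5-O2 rises to a double bond, C3-C4 rises to a double bond, C9-C5 drops to a single bond and C4-C6 drops to a single bond. At the transition state the labelled atoms bear 0.11 e more charge, signs aside, than at the reactant end of the path. In every 100 steps computed alike whose labelled atoms bear over 0.10 e more charge, signs aside, at the transition state, acetonitrile in the conductor-like model lowers the barrier in 64, raises it in 16 and leaves it about the same in 20: this step belongs to the 64 with the lower barrier; in SMD acetonitrile lowers this step's barrier.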